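Which groups sit on the reacting atoms? The structures hold the answer: `CC(=O)Oc1cccc(-[n:3]2[n:5][c:8](C)[o:2][c:7]2=O)c1>>CC(=O)Oc1cccc([N-:3][N+:5]#[C:8]C)c1.O=[C:7]=[O:2]`. The step drawn here, read from left to right, is a loss of carbon dioxide from a 1,3,4-oxadiazol-2(3H)-one to a nitrile imine.

What does the reactant look like? In `CC(=O)Oc1cccc(-[n:3]2[n:5][c:8](C)[o:2][c:7]2=O)c1` a five-membered ring runs through N3, N5, C8, O2 and C7, and C7 closes back onto N3. N3 bears the aryl ring, C8 bears a methyl group, and C7 bears a carbonyl oxygen outside the five-membered ring. O2 stands between C8 and C7, and N5 stands between N3 and C8. C8-N5 is drawn as a double bond. The aryl ring carries an acetoxy group meta to N3.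

Which bonds break? Two of them: C8-O2 breaks and N3-C7 breaks. These are the two ring bonds that tie the pair O2 and C7 to the rest of the ring, and the ring is open once both are gone.

Which bonds change their order as drawn? C7-O2 rises to a double bond. C7 keeps its carbonyl oxygen, and this three-atom unit leaves as `O=C=O`. C8-N5 rises to a triple bond. N5-N3 is drawn as a single bond on both sides of the arrow.

What is new in the other product? The open chain of `C[C:8]#[N+:5][N-:3]c1cccc(OC(C)=O)c1` has a formal negative charge on N3, which still bears the aryl ring, and a formal positive charge on N5. C8 now bears the triple bond and the methyl group. The acetoxy group keeps all its bonds as drawn.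

Electronic energies in the gas phase, barriers from the reactant at its lowest located minimum; both levels on geometries from B3LYP-D3(BJ)/def2-SVP. +0.7 kcal/mol: by so much this step's barrier moves from M06-2X/def2-TZVP, 58.1 kcal/mol, to ωB97M-V/def2-TZVP, 58.8 kcal/mol. Its class, 54 steps computed alike, has a median of +0.7 kcal/mol for that change, with eight of ten from +0.5 kcal/mol to +1.4 kcal/mol: this step lies inside that span. What to allow for on a next step of this class computed alike: 0.7 kcal/mol around the barrier at M06-2X/def2-TZVP with the class's median added, as in eight of ten or more of these steps. For this step too the sum came within the allowance: 58.8 kcal/mol, 0.0 kcal/mol from its barrier at ωB97M-V/def2-TZVP; with nothing added the two barriers lie 0.7 kcal/mol apart; this step is itself among the 54 steps counted.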